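`C/[N+:3]([O-:2])=[CH:9]/c1ccccc1Cl.C[C:8]#[CH:5]`

Two bonds have to be made here, C9-C8 and O2-C5, and none has to be broken outright. That much can be read from the drawing before any number is asked for.

The first partner is `C/[N+:3]([O-:2])=[CH:9]/c1ccccc1Cl`. Its oxygen O2 carries the formal negative charge, N3 the positive one, and C9 is the carbon that holds the chlorophenyl ring. The second partner is `C[C:8]#[CH:5]`, with the methyl group on C8 and a hydrogen on C5. The product is `C[N:3]1[O:2][CH:5]=[C:8](C)[C@H:9]1c1ccccc1Cl`, a ring of five atoms as drawn, in which O2 is joined to C5 and C9 to C8. The whole change reads `C/[N+:3]([O-:2])=[CH:9]/c1ccccc1Cl.C[C:8]#[CH:5]>>C[N:3]1[O:2][CH:5]=[C:8](C)[C@H:9]1c1ccccc1Cl`. Inside the partners, C9-N3 drops to a single bond. C8-C5 goes from the triple bond of the alkyne to the double bond of the ring. At the transition state the reacting atoms form a ring of five atoms.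

What does a sceptic have to know beyond this drawing? Where do the four ends stand when the bonds begin to change, and what has the energy done by then? How high is the top, and where on the path does it lie? Do the two new bonds change together or one after the other? And where do the atoms stand near the product end?

Two conventions are needed ahead of any answer. On energies, barriers are counted from the complex of the two partners; unless something else is named they are given in electronic energy, in the gas phase, at B3LYP-D3(BJ)/def2-SVP. On the bonds, bond orders are Wiberg bond orders in the IAO basis.

Now to the reactant end of the path, where the thing to look at is the gap between C9 and C8 and the gap between O2 and C5. In the calculation, 2% into the stretch of the path in which the bonds change, the electronic energy at B3LYP-D3(BJ)/def2-SVP in the gas phase stands at 8.9 kcal/mol above the complex of the two partners; C9-C8 is 2.69 Å long (bond order 0.05), O2-C5 is 2.41 Å long (0.07).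

Next comes the top of the profile, and the question of how much has to be paid. The path's own summit amounts to a barrier of 19.9 kcal/mol in electronic energy above the complex of the two partners at B3LYP-D3(BJ)/def2-SVP in the gas phase. A single number from a single method deserves a second opinion on the same geometry, and that second opinion is a barrier of 22.5 kcal/mol in electronic energy above the complex of the two partners at ωB97M-V/def2-TZVP//B3LYP-D3(BJ)/def2-SVP in the gas phase.

Where on the path does this summit stand? According to the computed profile, the transition state lies at 41% of the stretch of the path in which the bonds change. The two gaps are again what to inspect there: 41% into the stretch of the path in which the bonds change, the electronic energy at B3LYP-D3(BJ)/def2-SVP in the gas phase stands at 19.9 kcal/mol above the complex of the two partners; C9-C8 is 2.24 Å long (bond order 0.32), O2-C5 is 2.02 Å long (0.37).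

Is one of the new bonds the pacemaker, with the other closing the ring afterwards? On this the computed bond orders are plain: along the path C9-C8 and O2-C5 change together.

What remains is the product end. The ring atoms are now the same five as in the drawn product, and the points to check are the two new bonds and the energy. For this stage the optimised path shows that 96% into the stretch of the path in which the bonds change, the electronic energy at B3LYP-D3(BJ)/def2-SVP in the gas phase stands at 25.1 kcal/mol below the complex of the two partners; C9-C8 is 1.63 Å long (bond order 0.91), O2-C5 is 1.46 Å long (0.97).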